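`COC[C@@H:1](C(C)C)[C:5](=O)[N:8]=[N+:9]=[N-:4]`

C1-N8 forms, while C1-C5 and N8-N9 break, in the one reaction step `COC[C@@H:1](C(C)C)[C:5](=O)[N:8]=[N+:9]=[N-:4]>>COC[C@@H:1](C(C)C)[N:8]=[C:5]=O.[N:9]#[N:4]`. In the same step C5-N8 rises to a double bond and N9-N4 rises to a triple bond.

The starting material is `COC[C@H](C(=O)N=[N+]=[N-])C(C)C`, an open-chain molecule with no ring; its labelled form is `COC[C@@H:1](C(C)C)[C:5](=O)[N:8]=[N+:9]=[N-:4]`. C1 is a stereocentre that bears one hydrogen and three carbon substituents: a methoxymethyl group, an isopropyl group and the carbonyl carbon C5. C5 carries a doubly bonded oxygen and has two further neighbours, C1 and N8. N8 is the nitrogen of the azide group that is attached to the carbonyl carbon, and it is joined by a double bond to N9. N9 bears a formal positive charge and is joined by a double bond to the terminal nitrogen N4, which bears a formal negative charge.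

In the reaction, C1 moves with its hydrogen and both of its alkyl substituents from C5 to N8. The organic product is `COC[C@H](N=C=O)C(C)C`, labelled `COC[C@@H:1](C(C)C)[N:8]=[C:5]=O`. Its C1 still bears the hydrogen, the methoxymethyl group and the isopropyl group, and N8 now stands in the position that C5 held in the starting material; the drawn stereo descriptor at C1 is the same on both sides of the arrow. N8 is joined to C5, and C5 keeps its oxygen, so these three atoms make up the isocyanate group on C1. N9 and N4 leave the molecule as dinitrogen, `N#N`, the second product. The methoxy oxygen and the carbons of the isopropyl group are attached as before, and none of their bonds is among those that change.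

As drawn, this reaction is a Curtius rearrangement; a card of that class is counted over 34 such reactions that we have computed ourselves, each with a path that joins its two ends; all of them start from an acyl azide in which a secondary carbon shifts (Curtius). A barrier counts from the minimum at the reactant end of the path; all energies are electronic, at ωB97M-V/def2-TZVP//B3LYP-D3(BJ)/def2-SVP in the gas phase. On the card the middle eight tenths of the barriers run from 25.7 kcal/mol to 29.6 kcal/mol, around a median of 26.5 kcal/mol. The card's test on itself: each member is left out in turn and given the median of the others; the mean absolute error is 1.1 kcal/mol, and 79% of the estimates lie within two kcal/mol. For this reaction the estimate, the median of the other members, is 26.6 kcal/mol. Calculated, the barrier is 25.7 kcal/mol. This barrier lies at the lower edge of the span in which eight of ten of the card's barriers lie. The estimate came out 0.9 kcal/mol too high, a miss about as large as the card's mean error of 1.1 kcal/mol. At the saddle point, for C1-N8 the card's middle eight tenths run from 2.19 Å to 2.26 Å, the card's estimate is 2.20 Å, the calculated length 2.19 Å; for C1-C5 the card's middle eight tenths run from 1.60 Å to 1.64 Å, the card's estimate is 1.60 Å, the calculated length 1.59 Å; for N8-N9 the card's middle eight tenths run from 1.75 Å to 1.81 Å, the card's estimate is 1.79 Å, the calculated length 1.79 Å. The saddle point is early, judged by how far the bond changes have come.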